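`CCOC(=O)[CH2:2][C:4](=O)[CH:6]=[N+:5]=[N-:7]`

The bonds to be made and broken, C2-C6, C2-C4 and C6-N5, are named by the labels of the reaction `CCOC(=O)[CH2:2][C:4](=O)[CH:6]=[N+:5]=[N-:7]>>CCOC(=O)[CH2:2][CH:6]=[C:4]=O.[N:5]#[N:7]`. As drawn, from left to right, this step is a Wolff rearrangement.

The reactant `CCOC(=O)[CH2:2][C:4](=O)[CH:6]=[N+:5]=[N-:7]` is an ethyl ester with a chain of three carbon atoms on its carbonyl carbon. The methylene carbon C2 stands next to the ester group and carries two hydrogens. C2 is joined to the ketone carbon C4, which bears a carbonyl oxygen and, on its other side, the diazo carbon C6. C6 carries one hydrogen and is doubly bonded to N5, the inner nitrogen of the diazo group, which has a formal positive charge. The terminal nitrogen N7 is doubly bonded to N5 and has a formal negative charge. No ring stands in any of the drawn structures.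

Two carbon bonds break in this step, C2-C4 and C6-N5, and one new bond forms, C2-C6. The methylene carbon thus exchanges its neighbour C4 for C6, with the ester group still attached to it. C4-C6 rises to a double bond. The two nitrogen atoms leave as one molecule, dinitrogen `[N:5]#[N:7]`, in which N5-N7 rises to a triple bond. The new carbon skeleton is the ketene `CCOC(=O)[CH2:2][CH:6]=[C:4]=O`: C4 now bears only the oxygen and C6, with a double bond to each, while C6 bears C2 and one hydrogen.

Both barriers are electronic energies in the gas phase, counted from the reactant at its lowest located minimum, on geometries from B3LYP-D3(BJ)/def2-SVP. From B3LYP/def2-SVP to B3LYP-D3(BJ)/def2-SVP this step's barrier goes from 48.1 kcal/mol to 48.2 kcal/mol: by +0.1 kcal/mol. Among the 97 steps of its class computed alike the median move is 0.0 kcal/mol; between -0.7 kcal/mol and +0.8 kcal/mol lie eight of ten: this step lies inside that span. Between B3LYP/def2-SVP and B3LYP-D3(BJ)/def2-SVP the class's median move is small, 0.0 kcal/mol: on a next step of this class computed alike it is the allowance that counts: 0.8 kcal/mol around the barrier at B3LYP/def2-SVP with the median added, as in eight of ten or more of these steps. Tried on this step: 48.1 kcal/mol expected, 48.2 kcal/mol found at B3LYP-D3(BJ)/def2-SVP: off by 0.1 kcal/mol, inside the allowance. With the geometries unchanged, a better level, ωB97M-V/def2-TZVP, gives this step a barrier of 37.1 kcal/mol.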